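`[BH3-:5][NH3+:4].CC(C)(c1ccco1)[CH:9]=[O:8]>>[BH2:5][NH2:4].CC(C)(c1ccco1)[CH2:9][OH:8]`

`[BH3-:5][NH3+:4].COCC(C)(C)[CH:9]=[O:8]>>[BH2:5][NH2:4].COCC(C)(C)[CH2:9][OH:8]`

One class holds both reactions shown: taken from left to right as drawn, either one is a transfer of two hydrogens from an amine borane to a carbonyl group.

The 2-furyl member and the methoxymethyl member share the same amine borane on the left-hand side, with N4 bonded to B5, and in each the aldehyde carbon C9 is bonded to a carbon carrying two methyl groups. On the right-hand side of each stand the same boron-nitrogen molecule, with two hydrogens on B5, two on N4 and no formal charges, and a primary alcohol, with two hydrogens on C9 and one on O8. The right-hand side has two bonds that the left-hand side lacks: H4-O8 and H5-C9. Gone are H4-N4 and B5-H5. C9-O8 drops to a single bond. One group is changed from member to member. The 2-furyl member has a furan ring, joined through the ring carbon next to the ring oxygen. The methoxymethyl member has a methylene carbon bearing a methoxy group. Either group sits on the carbon with the two methyl groups, so it stands further off from the atoms whose bonds change, one carbon beyond C9. That position is the same in the aldehyde on the left-hand side and in the alcohol on the right-hand side.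

A reaction energy is, for both members, the difference between the separate, relaxed molecules of the two sides, left-hand side subtracted from right-hand side; the reaction energies compared are electronic ones, for the gas phase; which member has the lower, that is the more negative, reaction energy is said only for differences above 1.0 kcal/mol; structures are not part of the comparison: reactants and products are those optimised at B3LYP-D3(BJ)/def2-SVP for both levels.

At B3LYP-D3(BJ)/def2-SVP the reaction energy of the 2-furyl member is -23.9 kcal/mol and that of the methoxymethyl member -25.1 kcal/mol, so that the methoxymethyl member lies 1.2 kcal/mol lower.

For the reaction energy at ωB97M-V/def2-TZVP the calculation returns -24.9 kcal/mol for the 2-furyl member and -25.6 kcal/mol for the methoxymethyl member; the two differ by 0.7 kcal/mol: too close to call.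

The methoxymethyl member's reaction energy less the 2-furyl member's equals the energy of an exchange on paper, in which the methoxymethyl member's reaction runs forwards and the 2-furyl member's backwards.

As the level changes, the 2-furyl member's reaction energy shifts by -1.0 kcal/mol, the methoxymethyl member's by -0.5 kcal/mol; the difference was -1.2 kcal/mol and becomes -0.7 kcal/mol: a change of 0.5 kcal/mol.

The count for this class covers 271 pairs built from 249 reactions: this change of level shifts a reaction energy by 1.7 kcal/mol and the difference within a pair by 0.5 kcal/mol, median sizes; in eight pairs out of ten the difference changes by at most 1.3 kcal/mol; of 198 pairs with a lower member at B3LYP-D3(BJ)/def2-SVP, that member is still the lower at ωB97M-V/def2-TZVP in 183, the other one in none, and the call is too close in 15; this pair is part of that count.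

In the case of one more pair from this class, take the difference at ωB97M-V/def2-TZVP to be its value at B3LYP-D3(BJ)/def2-SVP: within 1.3 kcal/mol of that value eight times out of ten; the lower member stays the lower in 183 of 198 pairs that can be ranked; single reaction energies are shifted at least twice as much, 1.7 kcal/mol against 0.5 kcal/mol in the median; whether either level is right in itself, these counts do not say.

In this pair the difference changes by 0.5 kcal/mol, within the rule's 1.3 kcal/mol; the methoxymethyl member lies lower at B3LYP-D3(BJ)/def2-SVP, while at ωB97M-V/def2-TZVP no lower member can be named.

How often such an estimate holds was counted on some computed cases of the class; for further cases it may hold less often.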